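Bonds to make and break in `C[C:6](O)=[O:1].C[CH:4](N)N>>C[C:6](O)([OH:1])[C:4](C)(N)N`: C4-C6 and H4-O1 form, C4-H4 breaks. Its class: steps of two public data sets, computed anew, in which bonds between the same elements form, break and change their order in the same pattern. Note to self on who is who. The acid `C[C:6](O)=[O:1]` is acetic acid: C6 is the carboxyl carbon, carrying a methyl group and a hydroxyl group and doubly bonded to O1. The other molecule, `C[CH:4](N)N`, is an ethane with two amino groups on the same carbon: C4 carries those two amino groups, a methyl group and H4. No formal charge appears on either side. C4 brings its carbon-hydrogen bond to the step, and C6 and O1 bring their double bond. C4 and H4 add across that double bond: C4 goes to C6, H4 goes to O1. Worth keeping straight: the hydrogen on O1 in the product is H4 from C4, while the hydroxyl hydrogen of the acid stays where it is, as do the hydrogens of both amino groups. C6-O1 drops to a single bond in the same step. At the saddle point the reacting atoms C4, H4, O1 and C6 form a ring of four atoms. New in the product `C[C:6](O)([OH:1])[C:4](C)(N)N` are the C4-C6 bond, which joins the two molecules into a chain of four carbons, and the hydroxyl group at O1. C6 now bears two hydroxyl groups, a methyl group and C4, four neighbours where the acid gave it three. C4 bears its two amino groups, its methyl group and C6, which stands in the place of H4. The geometries come from B3LYP-D3(BJ)/def2-SVP; the barriers, electronic energies in the gas phase, count from the separated molecules. This step's barrier reads 77.2 kcal/mol at M06-2X/def2-TZVP and 78.6 kcal/mol at ωB97M-V/def2-TZVP, a move by +1.4 kcal/mol. Among the 89 steps of its class computed alike the median move is +0.6 kcal/mol; between -0.9 kcal/mol and +1.2 kcal/mol lie eight of ten: this step lies over the upper end of that span. What to allow for on a next step of this class computed alike: 1.5 kcal/mol around the barrier at M06-2X/def2-TZVP with the class's median added, as in eight of ten or more of these steps. On this step itself 77.2 kcal/mol with the median added gives 77.8 kcal/mol, 0.8 kcal/mol from the 78.6 kcal/mol at ωB97M-V/def2-TZVP: within that allowance; that allowance is the span's longer side: a step can lie beyond the nearer end of the span and within the allowance; without the median added the miss is 1.4 kcal/mol; this step is one of the 89 steps counted.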